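`CC(=O)N(C)[C:4]1=[C:10](C(F)(F)F)[N:7](C)[C:3](=[O:1])[C:5]1=O>>CC(=O)N(C)[C:4](/[C:10](C(F)(F)F)=[N:7]/C)=[C:5]=O.[C-:3]#[O+:1]`

`C[N:7]1[C:3](=[O:1])[C:5](=[O:6])[C:4](C(F)(F)F)=[C:10]1C(F)(F)F>>C/[N:7]=[C:10](\C(F)(F)F)[C:4](C(F)(F)F)=[C:5]=[O:6].[C-:3]#[O+:1]`

The two reactions shown share their class: either one, taken from left to right as drawn, is a loss of carbon monoxide from a pyrrole-2,3-dione to an imidoylketene.

The single change between the two structures is the group on C4: an acetyl(methyl)amino group in the acetyl(methyl)amino member, a trifluoromethyl group in the trifluoromethyl member. On the left-hand side of each reaction stands one molecule, a five-membered ring of one nitrogen and four carbons with two adjacent carbonyl groups. In that ring N7 is bonded to C3 and C10, C3 to C5, C5 to C4, and C4 to C10 by a double bond; C3 carries O1. On the right-hand side stand two molecules: carbon monoxide, made up of C3 and O1, and the open-chain imidoylketene, in which N7, C10, C4 and C5 are linked in that order. Two bonds of the ring are gone: N7-C3 breaks and C3-C5 breaks. The right-hand side has no bond between atoms that were unconnected on the left. N7-C10 rises to a double bond, C5-C4 rises to a double bond, and C4-C10 drops to a single bond. C3-O1, drawn double on the left, is the triple bond of carbon monoxide on the right. On each side the varied group sits on C4, itself an atom whose bonds change, as an end of C5-C4 and of C4-C10. C4 stands next to C5, an end of the broken C3-C5 bond, and the group is further off from C3 and N7.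

The four numbers rest on the structures optimised at B3LYP-D3(BJ)/def2-SVP, on which the harmonic frequencies are computed at the same level; lower means more negative or less positive, and a lower member is named only where the two differ by more than 1.0 kcal/mol; what is compared throughout is the reaction energy at B3LYP-D3(BJ)/def2-SVP in the gas phase; a reaction energy is, for both members, the difference between the separate, relaxed molecules of the two sides, left-hand side subtracted from right-hand side; in the zero-point-corrected energy each molecule's electronic energy is raised by the zero-point energy of its harmonic vibrations.

The acetyl(methyl)amino member's reaction energy in electronic energy amounts to 39.7 kcal/mol, the trifluoromethyl member's to 36.8 kcal/mol; the difference comes to 2.9 kcal/mol, and the lower value belongs to the trifluoromethyl member.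

For the reaction energy in the zero-point-corrected energy the calculation returns 34.9 kcal/mol for the acetyl(methyl)amino member and 32.3 kcal/mol for the trifluoromethyl member: the trifluoromethyl member is lower in reaction energy by 2.6 kcal/mol.

On paper, the trifluoromethyl member's reaction forwards and the acetyl(methyl)amino member's backwards add up to an exchange, whose energy is the trifluoromethyl member's reaction energy less the acetyl(methyl)amino member's.

On going from electronic energy to the zero-point-corrected energy the reaction energy of the acetyl(methyl)amino member shifts by -4.8 kcal/mol, the one of the trifluoromethyl member by -4.5 kcal/mol; with its sign, the difference is -2.9 kcal/mol before and -2.6 kcal/mol after the change, 0.3 kcal/mol apart.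

For this class the count runs over 252 pairs, which draw on 158 reactions: by size, reaction energies shift by 4.8 kcal/mol in the median and differences change by 0.1 kcal/mol; eight in ten differences change by no more than 0.2 kcal/mol; of 196 pairs with a lower member in electronic energy, that member is still the lower in the zero-point-corrected energy in 195, the other one in none, and the call is too close in 1; this pair was itself counted for the class.

Looking ahead to the next pair of this class, the difference in the zero-point-corrected energy can be put equal to the one in electronic energy, a rule that is off by 0.2 kcal/mol or less eight times out of ten; the ranking is kept in 195 of 196 ranked pairs; one reaction energy alone shifts by 4.8 kcal/mol in the median, at least double the 0.1 kcal/mol of a difference; the counts compare one setting with the other and give no verdict on the harmonic treatment.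

Carried over unchanged, this pair's difference would be off by 0.3 kcal/mol, outside the 0.2 kcal/mol allowed; in electronic energy as in the zero-point-corrected energy, the lower reaction energy belongs to the trifluoromethyl member.

How often such an estimate holds was counted on some computed cases of the class; for further cases it may hold less often.

B3LYP-D3(BJ)/def2-SVP puts the electronic reaction energies too high: on the same geometries ωB97M-V/def2-TZVP gives +30.1 kcal/mol for the acetyl(methyl)amino member and +26.2 kcal/mol for the trifluoromethyl member.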